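`[CH:5]#[N+:2][CH2-:6].CS[C:4](C)=[CH2:7]`

What barrier stands in the way of making C5-C4 and C6-C7 in `[CH:5]#[N+:2][CH2-:6].CS[C:4](C)=[CH2:7]>>CS[C@@:4]1(C)[CH:5]=[N:2][CH2:6][CH2:7]1`, how does it compare at two levels of theory with the steps of its class, and what is to be allowed for on a next step of that class?

The step drawn here, read from left to right, is a 1,3-dipolar cycloaddition of a nitrile ylide to an alkene.

C5-C4 and C6-C7 are the two bonds to be made, and none has to be broken. The ylide is `[CH:5]#[N+:2][CH2-:6]`, a chain of three heavy atoms: C5 carries one hydrogen and is triply bonded to N2, N2 carries the positive formal charge and a single bond to C6, and C6 is a methylene end with the negative formal charge. The alkene is `[CH2:7]=[C:4](C)SC`. Its double bond joins C4 to C7. C7 is a methylene end with two hydrogens, and C4 carries no hydrogen: its two substituents are a methyl group and a methylthio group, attached through sulfur. The bonds to these two groups stay as drawn. Each end of the ylide meets one end of the alkene: C5, the carbon with one hydrogen, bonds to the substituted C4, and C6 bonds to the methylene end C7. C4-C7 drops to a single bond in the same step.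

The product is `CS[C@@:4]1(C)[CH:5]=[N:2][CH2:6][CH2:7]1`, and both formal charges are gone from it. New in it is a five-membered ring of C4, C5, N2, C6 and C7. The triple bond of the ylide is drawn there as a carbon-nitrogen double bond, between the hydrogen-bearing C5 and a neutral N2 with no hydrogen. C6 and C7 are ring methylene groups, and C4 is a ring carbon with no hydrogen that bears the methyl and methylthio groups and is drawn with one defined configuration.

The geometries come from B3LYP-D3(BJ)/def2-SVP; the barriers, electronic energies in the gas phase, count from the separated molecules. At B3LYP/def2-SVP this step's barrier is 12.0 kcal/mol, at B3LYP-D3(BJ)/def2-SVP 5.3 kcal/mol: a move by -6.7 kcal/mol. The 102 steps of its class computed alike show -7.1 kcal/mol in the median for that change, eight of ten between -8.1 kcal/mol and -6.3 kcal/mol: this step lies inside that span. Add the class's median to a barrier at B3LYP/def2-SVP: in eight of ten or more of these steps the sum lay within 1.0 kcal/mol of the barrier at B3LYP-D3(BJ)/def2-SVP; on a next step of the class allow for as much. Held against this step: the sum, 4.9 kcal/mol, lies 0.4 kcal/mol from the barrier at B3LYP-D3(BJ)/def2-SVP, 5.3 kcal/mol: inside the allowance.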